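`CC/[CH:8]=[N+:6](/C)[O-:7].C[C:9]#[C:5]CO>>CC[C@H:8]1[N:6](C)[O:7][C:9](C)=[C:5]1CO`

`CC/[CH:8]=[N+:6](/C)[O-:7].C[C:9]#[C:5]C(F)(F)F>>CC[C@@H:8]1[N:6](C)[O:7][C:9](C)=[C:5]1C(F)(F)F`

One class holds both reactions shown: taken from left to right as drawn, either one is a 1,3-dipolar cycloaddition of a nitrone to an alkyne.

The two reactions differ in one group, the one on C5: the hydroxymethyl member carries a hydroxymethyl group there, the trifluoromethyl member a trifluoromethyl group. On the left-hand side of each reaction stand two separate molecules: the nitrone, with C8 doubly bonded to N6, a positive formal charge on N6 and a negative one on O7; and the alkyne, with a triple bond between C9 and C5. On the right-hand side stands one molecule, with a five-membered ring of C8, N6, O7, C9 and C5. It has two bonds that the left-hand side lacks: C8-C5 and O7-C9. C8-N6 drops to a single bond, and C5-C9 drops to a double bond. No pair of bonded atoms comes apart, and the formal charges on N6 and O7 are gone. On both sides the varied group stands on C5, itself an atom whose bonds change: on the left-hand side C5 is an alkyne carbon, on the right-hand side a ring carbon bonded to C8 and doubly bonded to C9.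

The structures of reactants and products were optimised once, in the gas phase, and both media use them; a difference of 1.0 kcal/mol or less is too close to call; above that, the lower reaction energy is the more negative or less positive one; a reaction energy is, for both members, the difference between the separate, relaxed molecules of the two sides, left-hand side subtracted from right-hand side; the four reaction energies are electronic energies, computed at B3LYP-D3(BJ)/def2-SVP. In the gas phase, -51.3 kcal/mol is computed as the reaction energy of the hydroxymethyl member, -56.5 kcal/mol as that of the trifluoromethyl member; the two differ by 5.2 kcal/mol, with the trifluoromethyl member the lower. The hydroxymethyl member's reaction energy in a conductor-like polarizable continuum model of acetonitrile amounts to -46.0 kcal/mol, the trifluoromethyl member's to -51.2 kcal/mol: the trifluoromethyl member is lower in reaction energy by 5.2 kcal/mol. Subtracting the hydroxymethyl member's reaction energy from the trifluoromethyl member's gives the energy of a formal exchange: the trifluoromethyl member's reaction forwards, the hydroxymethyl member's backwards. The hydroxymethyl member's reaction energy shifts by +5.3 kcal/mol between the gas phase and the conductor-like model of acetonitrile; the trifluoromethyl member's shifts by +5.3 kcal/mol: the difference stays at -5.2 kcal/mol, the same to the tenth. From 461 reactions of this class 482 pairs were formed and counted: this change of medium shifts a reaction energy by 5.3 kcal/mol and the difference within a pair by 0.4 kcal/mol, median sizes; in eight pairs out of ten the difference changes by at most 0.9 kcal/mol; 315 pairs can be ranked in the gas phase, and in the conductor-like model of acetonitrile the ranking is unchanged in 285, reversed in none and lost, as too close, in 30; this pair is one of the pairs counted for the class. For one more pair from the class, the difference in the conductor-like model of acetonitrile can be put equal to the one in the gas phase, a rule that is off by 0.9 kcal/mol or less eight times out of ten; of the 315 ranked pairs the ranking survives in 285; a difference changes by 0.4 kcal/mol in the median, a reaction energy on its own shifts by 5.3 kcal/mol: at least twice as much; the 0.9 kcal/mol reflects how the differences scatter, not how accurate the continuum model is. The rule holds exactly here: the difference is the same to the tenth at both settings; the ranking is the same both times: the trifluoromethyl member lies lower in the gas phase and in the conductor-like model of acetonitrile.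

How often such an estimate holds was counted on some computed cases of the class; for further cases it may hold less often.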